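What sits on the reacting atoms? The reaction as drawn is `O=[N+]([O-])c1cccc(-c2ccc[c:6]([N+:3]#[C-:7])c2)c1>>O=[N+]([O-])c1cccc(-c2ccc[c:6]([C:7]#[N:3])c2)c1`. C6 is a ring carbon of a biphenyl, and on the left it carries N3, which is triple-bonded to the terminal atom C7, with a positive formal charge on N3 and a negative one on C7. The second ring bears a nitro group meta to the link between the rings, and that link stands meta to C6. The drawing demands two changes at C6: C6-N3 breaks and C6-C7 forms. N3 and C7 stay joined on both sides.

As drawn, from left to right, this step is a rearrangement of an isocyanide to a nitrile.

The drawing gives no height and no energy balance, so two things have to be known. From the structures alone, the forecaster pictured C6, N3 and C7 all partly bonded at the saddle point. It expected the migrating fragment to become somewhat anion-like and the ring carbon somewhat cation-like. It reasoned that a nitro group two rings from C6 should reach that carbon only weakly. The forecaster thought that the ring should help the bridged geometry by delocalization. It reasoned that aryl isocyanides should have barriers a little under those of alkyl ones. For the balance, the forecaster argued that the intrinsic preference for the nitrile should decide the outcome, and that the aryl substituent should change it only marginally.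

Now the numbers, and first their terms. Energies are given in electronic energy at ωB97M-V/def2-TZVP//B3LYP-D3(BJ)/def2-SVP in the gas phase, unless something else is named, and a barrier is counted from the reactant at its lowest located minimum.

How high is the saddle point? The calculation gives a barrier in electronic energy above the reactant at its lowest located minimum at ωB97M-V/def2-TZVP//B3LYP-D3(BJ)/def2-SVP in the gas phase that comes to 37.1 kcal/mol. The blind forecast of 37.0 kcal/mol for the barrier in electronic energy above the reactant at its lowest located minimum at ωB97M-V/def2-TZVP//B3LYP-D3(BJ)/def2-SVP in the gas phase was 0.1 kcal/mol too low, which counts as a hit.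

What separates the two ends? The computed balance is a reaction energy of -19.6 kcal/mol in electronic energy between the separate, relaxed molecules of the two sides at ωB97M-V/def2-TZVP//B3LYP-D3(BJ)/def2-SVP in the gas phase. The blind forecast of -23.0 kcal/mol for the reaction energy in electronic energy between the separate, relaxed molecules of the two sides at ωB97M-V/def2-TZVP//B3LYP-D3(BJ)/def2-SVP in the gas phase was 3.4 kcal/mol too low.

Does the starting point of the count matter? One molecule reacts here, and the path has an end of its own on the reactant side. Counting from there brings a barrier in electronic energy above the minimum at the reactant end of the path at ωB97M-V/def2-TZVP//B3LYP-D3(BJ)/def2-SVP in the gas phase that comes to 37.1 kcal/mol.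

How much rests on the choice of method? Keeping the structures of the saddle point and of the minima on both sides as B3LYP-D3(BJ)/def2-SVP gave them, the barrier in electronic energy above the reactant at its lowest located minimum in the gas phase is 42.2 kcal/mol at B3LYP-D3(BJ)/def2-SVP, 38.4 kcal/mol at M06-2X/6-31G(d), 38.1 kcal/mol at M06-2X/def2-TZVP and 37.1 kcal/mol at ωB97M-V/def2-TZVP. Taken as a shift, going from B3LYP-D3(BJ)/def2-SVP to M06-2X/6-31G(d)//B3LYP-D3(BJ)/def2-SVP, in electronic energy in the gas phase, lowers the barrier, counted from the reactant at its lowest located minimum, by 3.7 kcal/mol. Likewise, going from B3LYP-D3(BJ)/def2-SVP to M06-2X/def2-TZVP//B3LYP-D3(BJ)/def2-SVP, in electronic energy in the gas phase, lowers the barrier, counted from the reactant at its lowest located minimum, by 4.1 kcal/mol.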